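In the reaction as drawn, `C[O:3][C:6]Cl.Clc1cccc([SiH3:4])c1>>C[O:3][C@@H:6](Cl)[SiH2:4]c1cccc(Cl)c1`, C6 carries two substituents, the methoxy oxygen O3 and a chlorine atom. Si4 carries H4, two further hydrogens and an aryl ring with a chlorine meta to silicon. On the right, C6 holds O3, the chlorine, Si4 and the former H4, four different groups. Two bonds form, C6-Si4 and C6-H4, and Si4-H4 breaks. The step drawn here, read from left to right, is an insertion of a singlet carbene into the Si-H bond of a hydrosilane.

What, then, is the barrier of this step? How high does the saddle point stand, and how far does that number move with the kind of energy, with the level of theory and with the medium? Energies are given in electronic energy at ωB97M-V/def2-TZVP//B3LYP-D3(BJ)/def2-SVP in the gas phase and a barrier is counted from the complex of the two partners, unless something else is named. On that footing the calculation arrives at a barrier of 27.5 kcal/mol above the complex of the two partners, in electronic energy at ωB97M-V/def2-TZVP//B3LYP-D3(BJ)/def2-SVP in the gas phase.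

Zero-point energy is the vibrational energy that a molecule keeps even in its ground state. The next kind of energy brings a barrier of 26.5 kcal/mol above the complex of the two partners, in electronic energy with zero-point energy at ωB97M-V/def2-TZVP//B3LYP-D3(BJ)/def2-SVP in the gas phase. Next in line stands a barrier of 26.1 kcal/mol above the complex of the two partners, in enthalpy at ωB97M-V/def2-TZVP//B3LYP-D3(BJ)/def2-SVP in the gas phase. Free energy in the harmonic treatment comes to a barrier of 25.6 kcal/mol above the complex of the two partners, in free energy (harmonic, 1 atm) at ωB97M-V/def2-TZVP//B3LYP-D3(BJ)/def2-SVP in the gas phase. The treatment of the low modes brings a barrier of 26.1 kcal/mol above the complex of the two partners, in free energy (low modes after Grimme, 1 atm) at ωB97M-V/def2-TZVP//B3LYP-D3(BJ)/def2-SVP in the gas phase. The change of standard state comes next, with a barrier of 25.6 kcal/mol above the complex of the two partners, in free energy (harmonic, 1 M) at ωB97M-V/def2-TZVP//B3LYP-D3(BJ)/def2-SVP in the gas phase. The same change in the other treatment brings a barrier of 26.1 kcal/mol above the complex of the two partners, in free energy (low modes after Grimme, 1 M) at ωB97M-V/def2-TZVP//B3LYP-D3(BJ)/def2-SVP in the gas phase.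

What happens to the barrier when only the method is exchanged? One set of structures, the saddle point and the minima on both sides as optimised at B3LYP-D3(BJ)/def2-SVP, gives a barrier in electronic energy above the complex of the two partners in the gas phase of 19.8 kcal/mol at B3LYP-D3(BJ)/def2-SVP, 19.5 kcal/mol at B3LYP/6-31G(d), 22.3 kcal/mol at B3LYP-D3(BJ)/6-31G(d), 24.8 kcal/mol at ωB97X-D/def2-TZVP and 27.5 kcal/mol at ωB97M-V/def2-TZVP. Each entry can also be read against the level of the geometries. Taken one at a time, set against B3LYP-D3(BJ)/def2-SVP, B3LYP/6-31G(d)//B3LYP-D3(BJ)/def2-SVP moves the barrier, counted from the complex of the two partners, by 0.3 kcal/mol: the two values count as about the same; both barriers are in electronic energy in the gas phase. In the second comparison, set against B3LYP-D3(BJ)/def2-SVP, B3LYP-D3(BJ)/6-31G(d)//B3LYP-D3(BJ)/def2-SVP raises the barrier, counted from the complex of the two partners, by 2.5 kcal/mol; both barriers are in electronic energy in the gas phase. In the third, set against B3LYP-D3(BJ)/def2-SVP, ωB97X-D/def2-TZVP//B3LYP-D3(BJ)/def2-SVP raises the barrier, counted from the complex of the two partners, by 5.0 kcal/mol; both barriers are in electronic energy in the gas phase.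

The surrounding continuum comes last, with two solvents in two models each. With the first solvent, the barrier, counted from the complex of the two partners, moves by 0.7 kcal/mol on the way from the gas phase into a conductor-like polarizable continuum model of acetonitrile, at B3LYP-D3(BJ)/def2-SVP, in electronic energy: the two values count as about the same. In its second model, the barrier, counted from the complex of the two partners, moves by 0.5 kcal/mol on the way from the gas phase into the SMD (solvation model based on density) continuum model of acetonitrile, at B3LYP-D3(BJ)/def2-SVP, in electronic energy: the two values count as about the same. Turning to the other solvent, the barrier, counted from the complex of the two partners, moves by 0.4 kcal/mol on the way from the gas phase into a conductor-like polarizable continuum model of toluene, at B3LYP-D3(BJ)/def2-SVP, in electronic energy: the two values count as about the same. In its second model, the barrier, counted from the complex of the two partners, moves by 0.3 kcal/mol on the way from the gas phase into the SMD (solvation model based on density) continuum model of toluene, at B3LYP-D3(BJ)/def2-SVP, in electronic energy: the two values count as about the same.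

There remains the place where the step leads. The step shows a reaction energy that comes to -52.8 kcal/mol between the minima at the two ends of the path, in electronic energy at ωB97M-V/def2-TZVP//B3LYP-D3(BJ)/def2-SVP in the gas phase. The calculation also reaches a reaction energy that comes to -52.2 kcal/mol between the minima at the two ends of the path, in electronic energy at B3LYP-D3(BJ)/def2-SVP in the gas phase.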